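`[CH2:6]=[O+:7][O-:1].Clc1cccc([CH:5]=[CH2:2])c1>>Clc1cccc([CH:5]2[CH2:6][O:7][O:1][CH2:2]2)c1`

`[CH2:6]=[O+:7][O-:1].CC(C)(C)[CH:5]=[CH2:2]>>CC(C)(C)[CH:5]1[CH2:6][O:7][O:1][CH2:2]1`

One class holds both reactions shown: taken from left to right as drawn, either one is a 1,3-dipolar cycloaddition of a carbonyl oxide to an alkene.

One group is swapped between the two reactions: the 3-chlorophenyl member carries a 3-chlorophenyl group on C5, and the tert-butyl member carries a tert-butyl group on that carbon. The left-hand side of each reaction holds two separate molecules. One is common to both members: the three-atom chain C6, O7, O1, with a methylene carbon at C6, a double bond from C6 to O7, a formal positive charge on O7 and a formal negative charge on O1. The other is the member's alkene, with its double bond between C5 and the methylene carbon C2. The right-hand side holds a single molecule with a five-membered ring, running C5, C6, O7, O1, C2 and back to C5. In both members, C6-C5 forms and O1-C2 forms. C6-O7 drops to a single bond, C5-C2 drops to a single bond, and the formal charges are gone. C5 is one of the atoms whose bonds change, and the group stands directly on it on both sides: on an alkene carbon at the left, on a ring carbon at the right. The chlorine of the 3-chlorophenyl group stands further off, on the phenyl ring.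

Lower means further towards the negative; at 1.0 kcal/mol or less apart, two reaction energies are too close to call; either member's reaction energy is a difference between the separate, relaxed molecules of the two sides: right-hand side less left-hand side; in the solvent model no structure is relaxed again: reactants and products stand as optimised in the gas phase; what is compared throughout is the electronic reaction energy at B3LYP-D3(BJ)/def2-SVP.

In the gas phase the 3-chlorophenyl member shows a reaction energy of -64.7 kcal/mol, the tert-butyl member one of -66.7 kcal/mol; the difference comes to 2.0 kcal/mol, and the lower value belongs to the tert-butyl member.

For the reaction energy in a conductor-like polarizable continuum model of acetonitrile the calculation returns -60.1 kcal/mol for the 3-chlorophenyl member and -63.0 kcal/mol for the tert-butyl member: a difference of 2.9 kcal/mol, and the tert-butyl member lies lower.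

The difference, the tert-butyl member's reaction energy less the 3-chlorophenyl member's, is itself a reaction energy: that of a formal exchange, the tert-butyl member's reaction run forwards and the 3-chlorophenyl member's run backwards.

As the medium changes, the 3-chlorophenyl member's reaction energy shifts by +4.6 kcal/mol, the tert-butyl member's by +3.7 kcal/mol; with its sign, the difference is -2.0 kcal/mol before and -2.9 kcal/mol after the change, 0.9 kcal/mol apart.

The count for this class covers 196 pairs built from 175 reactions: 0.6 kcal/mol is the median size of a difference's change, 4.6 kcal/mol that of a reaction energy's shift; in eight pairs out of ten the change is 1.1 kcal/mol or less; a lower member is named in the gas phase in 136 pairs; in the conductor-like model of acetonitrile that member stays lower in 127, gives way in none, and the call is too close in 9; that count includes this pair.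

For one more pair from the class, no correction is applied: the difference in the gas phase is taken over in the conductor-like model of acetonitrile, and eight times out of ten that misses by 1.1 kcal/mol or less; the ranking is kept in 127 of 136 ranked pairs; the 0.6 kcal/mol of a difference compares with 4.6 kcal/mol for a reaction energy on its own: at least double; whether the continuum model is right in itself, these counts do not say.

This pair's own difference changes by 0.9 kcal/mol between the two settings, within the rule's 1.1 kcal/mol; the tert-butyl member stays the lower member, in the gas phase and in the conductor-like model of acetonitrile.

How often such an estimate holds was counted on some computed cases of the class; for further cases it may hold less often.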